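The forecaster thought of the short tether on seeing the open chain and its fused product. That tether would bring the two reacting ends within reach of each other. The step on the page is `FC(F)(F)/[CH:8]=[CH:1]/COC/[CH:3]=[CH:7]/[CH:6]=[CH:5]/Cl>>FC(F)(F)[C@H:8]1[C@@H:1]2COC[C@H:3]2[CH:7]=[CH:6][C@H:5]1Cl`.

The step drawn here, read from left to right, is an intramolecular Diels-Alder reaction.

Walk along the chain from the left. The trifluoromethyl group stands on C8, and C8 is double-bonded to C1. C1 carries a tether of carbon, oxygen and carbon that ends at C3. C3 is double-bonded to C7, C7 is singly bonded to C6, C6 is double-bonded to C5, and C5 bears the chlorine. Two bonds form, C3-C1 and C5-C8. C7-C6 rises to a double bond, while C3-C7, C6-C5 and C1-C8 each drop to a single bond. The product has a six-membered carbon ring fused to a five-membered ring that holds the oxygen. The transition state studied here is the trans one.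

How hard should this closure be? The forecaster reasoned that the trifluoromethyl group would help by pulling electron density from the C1-C8 double bond. It reasoned that the tether would help too, by removing an entropy cost. The chlorine on C5 was thought to work against this as a weak deactivator of the diene. The trans fusion should twist the tether, and the forecaster expected the substituents at C5 and C8 to get in each other's way. It guessed a single figure for the barrier from that balance.

The forecaster then turned to the two new bonds and guessed a length for each. The forecaster reasoned that the tether would hold C3-C1 close at what it mistook for the less substituted ends (C3 and C1 each bear a single substituent, just as C5 and C8 do), so that bond should form ahead. The forecaster reasoned that C5-C8 should lag because the trifluoromethyl group and the chlorine would meet there. The forecaster concluded that both bonds would still be long and the double bonds only partly rearranged, so the transition state would be central.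

Now to the calculation. For the energies that come next, unless the sentence names something else, read every energy as electronic energy at ωB97M-V/def2-TZVP on geometries from B3LYP-D3(BJ)/def2-SVP in the gas phase and every barrier as measured from the minimum at the reactant end of the path.

The calculation gives a barrier of 24.4 kcal/mol at ωB97M-V/def2-TZVP//B3LYP-D3(BJ)/def2-SVP in the gas phase, in electronic energy, above the minimum at the reactant end of the path. The blind forecast of 23.0 kcal/mol for the barrier in electronic energy above the minimum at the reactant end of the path at ωB97M-V/def2-TZVP//B3LYP-D3(BJ)/def2-SVP in the gas phase lies 1.4 kcal/mol under the calculated value and counts as a hit. The path has a single stage. Its two ends are set apart by a -33.4 kcal/mol reaction energy at ωB97M-V/def2-TZVP//B3LYP-D3(BJ)/def2-SVP in the gas phase, in electronic energy, between the minima at the two ends of the path.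

The geometry of the saddle point is what a chemist looks at next. The optimised structure has C3-C1 at 2.09 Å at the transition state. The forecast of 2.20 Å for C3-C1 is 0.11 Å longer than the calculated value and counts as a hit. The other new bond appears as C5-C8 at 2.42 Å. The forecast of 2.45 Å for C5-C8 is 0.03 Å longer than the calculated value and counts as a hit. For scale, the finished ring has C3-C1 at 1.54 Å at the product end of the path and C5-C8 at 1.57 Å.

The state of the bonds comes next, and charges are IAO charges and bond orders are Wiberg bond orders in the IAO basis, at B3LYP-D3(BJ)/def2-SVP. The saddle point has C3-C1 with a bond order of 0.40 at the transition state and C5-C8 with a bond order of 0.30. Along the old diene the structure carries C3-C7 with a bond order of 1.43, C7-C6 with a bond order of 1.39 and C6-C5 with a bond order of 1.49. The tethered double bond appears as C1-C8 with a bond order of 1.45.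

Put against the two ends of the path, C3-C1 has made 41% of its change in bond order, and C5-C8 has made 31% of its change in bond order. On average the two forming bonds stand at 36% of their change in bond order. The two new bonds share a synchronicity of 0.86 at the transition state. The blind forecast that the transition state would be central does not hold: the saddle point is early.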